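`[H]/N=c1/n(O)[cH:8][cH:3][n:9]1C`

Let us start with the ring in which the bonds change: at the saddle point the reacting atoms N9, C8 and C3 form a ring of three atoms. Here is the starting material with its labels, `[H]/N=c1/n(O)[cH:8][cH:3][n:9]1C`. It is a ring of five atoms as drawn. N9 carries the methyl group and is bonded to C3; C3 is bonded to C8; C8 is bonded to the nitrogen that bears the hydroxyl group. Both nitrogens are joined to the carbon that holds the exocyclic imine.

Now the other end of the path, `[H]/N=C1/N(O)[C@@H:8]2[CH-:3][N@+:9]12C`. The bond N9-C8 forms, so N9 reaches across the ring and the molecule becomes bicyclic. As drawn, N9 then bears a formal positive charge, and C3 bears a formal negative charge. No bond breaks in this step.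

The saddle point and the minima on both sides were optimised at B3LYP-D3(BJ)/def2-SVP, and every other level is a single point on those geometries. So we put our questions on the board. How high is the climb to this saddle point? What does each of the other levels make of it? And how high does the bicyclic product lie above the starting ring?

Before any number, we fix our convention: energies are given in electronic energy at B3LYP-D3(BJ)/def2-SVP in the gas phase, unless something else is named, and a barrier is counted from the minimum at the reactant end of the path.

For the climb, the barrier in electronic energy above the minimum at the reactant end of the path in the gas phase, always with the saddle point and the minima on both sides as optimised at B3LYP-D3(BJ)/def2-SVP, comes to 108.7 kcal/mol at B3LYP-D3(BJ)/def2-SVP, 108.5 kcal/mol at B3LYP/def2-SVP, 108.0 kcal/mol at M06-2X/def2-TZVP and 105.4 kcal/mol at ωB97M-V/def2-TZVP.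

Next we turn to the two ends of the path. At the geometry's own level we have a 96.6 kcal/mol reaction energy in electronic energy between the minima at the two ends of the path at B3LYP-D3(BJ)/def2-SVP in the gas phase. Leaving out the dispersion term, we obtain a 96.6 kcal/mol reaction energy in electronic energy between the minima at the two ends of the path at B3LYP/def2-SVP//B3LYP-D3(BJ)/def2-SVP in the gas phase. The next level on our list yields a 91.7 kcal/mol reaction energy in electronic energy between the minima at the two ends of the path at M06-2X/def2-TZVP//B3LYP-D3(BJ)/def2-SVP in the gas phase. The last one comes out with a 90.2 kcal/mol reaction energy in electronic energy between the minima at the two ends of the path at ωB97M-V/def2-TZVP//B3LYP-D3(BJ)/def2-SVP in the gas phase.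

Now we set the barriers against the geometry's own level, in the same order. What does the dispersion term do here? In the calculation, at B3LYP-D3(BJ)/def2-SVP, in electronic energy, the D3(BJ) dispersion term moves the barrier, counted from the minimum at the reactant end of the path, by 0.2 kcal/mol, which counts as about the same. Then we change the level itself, and going from B3LYP-D3(BJ)/def2-SVP to M06-2X/def2-TZVP//B3LYP-D3(BJ)/def2-SVP, in electronic energy in the gas phase, moves the barrier, counted from the minimum at the reactant end of the path, by 0.7 kcal/mol, which counts as about the same. For the last level on the board, going from B3LYP-D3(BJ)/def2-SVP to ωB97M-V/def2-TZVP//B3LYP-D3(BJ)/def2-SVP, in electronic energy in the gas phase, lowers the barrier, counted from the minimum at the reactant end of the path, by 3.3 kcal/mol.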